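This case starts at the reactant end of the path, with the reaction as drawn: `CC(C)=C(O)C[C-:2]=[NH2+:3].[H][H]>>CC(C)=C(O)C[CH2:2][NH2:3]`. One partner is an open chain. At one end it carries a carbon-carbon double bond, with two methyl groups on one carbon and a hydroxyl group on the other. A methylene group links that unit to C2. C2 bears a formal negative charge and is doubly bonded to N3, which bears a formal positive charge and two hydrogens. The other partner is the hydrogen molecule, Ha-Hb. The double bond at the far end of the chain and the hydroxyl group carry no label, and they stand unchanged on both sides of the arrow.

The drawn structures fix what has to happen. C2-Ha and C2-Hb form, Ha-Hb breaks, and C2-N3 drops to a single bond. One carbon thus takes up both atoms of one hydrogen molecule, and the formal charges on C2 and N3 are gone on the right.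

What the drawings leave open can be put as three questions. Where on the path does the transition state lie? How high does it stand? And do the bonds change together or one after the other?

To set the terms of the discussion, the level is B3LYP-D3(BJ)/def2-SVP in the gas phase and the energies are given in electronic energy, unless something else is named; a barrier is counted from the complex of the two partners. Further, the charges are IAO charges and the bond orders are of Wiberg's kind, in the IAO basis.

Three distances carry the account: C2 to each of the two hydrogens, and the separation of the hydrogens themselves. In the calculation, 4% into the stretch of the path in which the bonds change, the electronic energy at B3LYP-D3(BJ)/def2-SVP in the gas phase stands at 2.7 kcal/mol above the complex of the two partners; C2-Ha is 1.94 Å long (bond order 0.09), C2-Hb is 2.62 Å long (0.07), Ha-Hb is 0.78 Å long (0.90).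

The next place to look is the saddle point, with the same three distances in view. The transition state lies at 57% of the stretch of the path in which the bonds change. 57% into the stretch of the path in which the bonds change, the electronic energy at B3LYP-D3(BJ)/def2-SVP in the gas phase stands at 15.7 kcal/mol above the complex of the two partners; C2-Ha is 1.21 Å long (bond order 0.65), C2-Hb is 1.94 Å long (0.46), Ha-Hb is 1.08 Å long (0.30). At this transition state C2, Ha and Hb make up a ring of three atoms, and C2-N3 lies outside it. Judged by how far the bond changes have come, the transition state is late.

The height of the saddle point is the second matter. The calculation puts the climb at a barrier of 15.7 kcal/mol in electronic energy above the complex of the two partners at B3LYP-D3(BJ)/def2-SVP in the gas phase. Beside it stands a barrier of 22.8 kcal/mol in electronic energy above the complex of the two partners at ωB97M-V/def2-TZVP//B3LYP-D3(BJ)/def2-SVP in the gas phase.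

That leaves the sequence of the bonds, which is best taken from the place where each one passes the midpoint of its own change. Along the path, C2-Ha reaches half of its change at 48% of the stretch of the path in which the bonds change, C2-Hb reaches half of its change at 58% of that stretch, and Ha-Hb reaches half of its change at 48% of that stretch. At the saddle point, C2-Ha is further along than C2-Hb at the transition state, and Ha-Hb is further along than C2-Hb at the transition state. In the same comparison, Ha-Hb and C2-Ha are about equally far along at the transition state. As for the profile as a whole, the path runs in one stage.

One further point remains, on the product side of the saddle point, and the three distances are again the things to read there. In the optimised path, 92% into the stretch of the path in which the bonds change, the electronic energy at B3LYP-D3(BJ)/def2-SVP in the gas phase stands at 12.7 kcal/mol below the complex of the two partners; C2-Ha is 1.09 Å long (bond order 0.93), C2-Hb is 1.59 Å long (0.75), Ha-Hb is 1.60 Å long (0.01). Here, the point at 92% of that stretch is not the path's end: its energy stands 47.9 kcal/mol above the minimum at the product end of the path. The calculation gives a -60.6 kcal/mol reaction energy in electronic energy between the minima at the two ends of the path at B3LYP-D3(BJ)/def2-SVP in the gas phase.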